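Start with the drawing and with what sits on or beside the atoms that react: `C[N+:6]([C-:5](Oc1ccccc1)[CH:1]=[CH2:9])=[CH2:7]>>C[N:6]1[C:5](Oc2ccccc2)=[CH:1][CH2:9][CH2:7]1`. The step drawn here, read from left to right, is a 1,5-electrocyclisation of a C-vinyl azomethine ylide. On the left stands one open-chain molecule, `[CH2:9]=[CH:1][C-:5](Oc1ccccc1)[N+:6](=[CH2:7])C`, with no ring apart from the phenyl of its phenoxy group. Its nitrogen, N6, carries the formal positive charge and a methyl group, and a double bond joins it to C7, a methylene end with two hydrogens. Its neighbour C5 carries the formal negative charge and the phenoxy group, attached through oxygen. The vinyl group sits on C5: C1 bears one hydrogen, and C9, at the other end of the C1-C9 double bond, is a second methylene end. These two methylene ends, C7 and C9, are the atoms that meet. On the right stands `C[N:6]1[CH2:7][CH2:9][CH:1]=[C:5]1Oc1ccccc1`, a neutral molecule with a five-membered ring made of N6, C5, C1, C9 and C7, one nitrogen and four carbons. The new bond is C7-C9, a carbon-carbon single bond, and it is the one bond that forms; no bond breaks outright. N6-C7 drops to a single bond. C1-C9 drops to a single bond. C5-C1 rises to a double bond inside the ring, with the phenoxy group at C5 and a hydrogen at C1. Both formal charges are gone on the product side. A reaction energy here is the product side's energy less the reactant side's, taken between the reactant and the product, each at its lowest located minimum; in this class one molecule becomes another; a single level serves throughout, B3LYP-D3(BJ)/def2-SVP in the gas phase, for geometries and harmonic frequencies too; each species counts as an ideal gas at 1 atm, 298.15 K. This step's reaction energy is -37.8 kcal/mol in electronic energy and -35.1 kcal/mol in free energy: a correction of +2.7 kcal/mol. By itself the entropy term is +1.2 kcal/mol: no molecule is gained or lost, so little free motion is traded for vibration or back; zero-point energy and thermal enthalpy make up the other +1.5 kcal/mol of the correction. Leaving the class aside and counting all 14,077 computed steps in which one molecule becomes another, none larger than 26 non-hydrogen atoms, the median correction is 0.0 kcal/mol, four in five from -1.7 kcal/mol to +2.8 kcal/mol; for any such step of a class not counted here the electronic reaction energy stands as the estimate; margin 2.8 kcal/mol. In this class by itself 124 steps are counted: a median correction of +2.7 kcal/mol, with four in five from +2.1 kcal/mol to +3.2 kcal/mol; the step told here stands inside that range. The finer rule puts the reaction energy in free energy of a further step of the class at its electronic reaction energy plus 2.7 kcal/mol, margin 0.6 kcal/mol (how far that range reaches from its median); the margins told here describe the correction's spread, not the reaction energy's accuracy. Here the rule by the count of molecules leaves -37.8 kcal/mol as it stands, and the calculation gives -35.1 kcal/mol: a gap of 2.7 kcal/mol, inside that rule's margin of 2.8 kcal/mol. The class's rule on this step: -37.8 kcal/mol plus 2.7 kcal/mol gives -35.1 kcal/mol, which is the computed value to the tenth; here the class's rule comes nearer.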